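In `C[C:4](=O)[O:2]/[CH:3]=[CH:6]\[CH:5]=[N:7]\c1cccc(C#N)c1>>C[C:4](=O)[N:7](c1cccc(C#N)c1)/[CH:5]=[CH:6]\[CH:3]=[O:2]`, the bond to be made is N7-C4 and the bond to be broken is O2-C4. As drawn, from left to right, this step is a 1,5-shift of an acyl group from oxygen to nitrogen. The reactant holds an enol acetate and an imine in one molecule. O2 is the ester oxygen: it joins the acetyl carbon C4 to the vinyl carbon C3. C4 also bears a methyl group and a carbonyl oxygen, and no bond to either of these changes. C3 carries one hydrogen and is double-bonded to C6, which carries one hydrogen and is joined by a single bond to C5. C5 carries one hydrogen and is double-bonded to N7, the imine nitrogen, whose other substituent is a phenyl ring with a cyano group meta to N7. Across the double bond between C3 and C6, O2 and C5 stand cis; across the double bond between C5 and N7, C6 and the aryl ring stand trans. O2, C3, C6, C5 and N7 form a chain of five atoms, with the acetyl group on O2 at one end and N7 at the other. As the acetyl group passes from O2 to N7, the double bonds of the chain change places: C3-O2 rises to a double bond, C6-C3 drops to a single bond, C5-C6 rises to a double bond, and N7-C5 drops to a single bond. In the product `C[C:4](=O)[N:7](/[CH:5]=[CH:6]\[CH:3]=[O:2])c1cccc(C#N)c1`, N7 is an amide nitrogen bearing the acetyl group, the aryl ring and C5; O2 is the carbonyl oxygen of an aldehyde at C3; and N7 and C3 stand cis across the new double bond between C5 and C6. Barriers from the reactant at its lowest located minimum, in electronic energy, in the gas phase, on geometries optimised at B3LYP-D3(BJ)/def2-SVP. This step's barrier is 18.3 kcal/mol at B3LYP/def2-SVP and 13.6 kcal/mol at B3LYP-D3(BJ)/def2-SVP: it moves by -4.7 kcal/mol. For that change the class's median is -2.5 kcal/mol over 96 steps computed alike; eight of ten lie between -4.8 kcal/mol and -0.6 kcal/mol; this step lies inside that span. The barrier at B3LYP/def2-SVP with the class's median added came within 2.3 kcal/mol of the barrier at B3LYP-D3(BJ)/def2-SVP in eight of ten or more of these steps: allow for as much on a next step of the class. For this step too the sum came within the allowance: 15.8 kcal/mol, 2.2 kcal/mol from its barrier at B3LYP-D3(BJ)/def2-SVP; with nothing added the two barriers lie 4.7 kcal/mol apart; this step is itself among the 96 steps counted.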